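In `C[C:7](C)([CH:1](C(F)(F)F)C(F)(F)F)[N+:6](C)(C)[O-:8]>>C[C:7](C)=[C:1](C(F)(F)F)C(F)(F)F.C[N:6](C)[OH:8]`, which atoms change partners, and what does the barrier of this step say about a further step of its class?

Start with the bonds: H1-O8 has to be made, while H1-C1 and C7-N6 have to be broken. As drawn, from left to right, this step is a Cope elimination. The reactant, `C[C:7](C)([CH:1](C(F)(F)F)C(F)(F)F)[N+:6](C)(C)[O-:8]`, is an amine oxide: N6 carries the positive formal charge and O8 the negative one. Besides O8, N6 holds two methyl groups and C7. C7 holds two methyl groups of its own and is joined to C1, and it bears no hydrogen. C1 holds two trifluoromethyl groups and H1, the one hydrogen on that carbon. H1 passes from C1 to O8, the oxygen bonded to N6. With H1-C1 and C7-N6 broken, C1-C7 rises to a double bond. The product `C[C:7](C)=[C:1](C(F)(F)F)C(F)(F)F` is an alkene, with both trifluoromethyl groups at its C1 end and both methyl groups at its C7 end. The other product, `C[N:6](C)[OH:8]`, is a hydroxylamine: N6 holds two methyl groups and O8, and O8 holds the former H1. Both products are neutral as drawn, and the two formal charges of the reactant are gone.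

Barriers are told in electronic energy, at B3LYP-D3(BJ)/def2-SVP; no structure was relaxed in a solvent model: each such model acts on the gas-phase geometries as they are; barriers are heights above the reactant at its lowest located minimum. The barrier of this step is 5.6 kcal/mol in the gas phase, 6.7 kcal/mol in a conductor-like polarizable continuum model of toluene, and the shift is +1.1 kcal/mol. Taking the 86 counted steps of the class together, the same change of medium shifts the barrier by +2.4 kcal/mol in the median, and by +1.5 kcal/mol to +3.0 kcal/mol in eight of ten; this step is not one of the counted; it lies below that span. When a further step of the class is taken up, the estimate of the barrier in the conductor-like model of toluene is the value in the gas phase plus 2.4 kcal/mol, in most cases within 0.9 kcal/mol (so far does the span reach from its median); the margin is as wide as the shift scatters in the class and says nothing of a model's accuracy. Worked through for this step, 5.6 kcal/mol plus 2.4 kcal/mol equals 8.0 kcal/mol; the barrier computed in the conductor-like model of toluene is 6.7 kcal/mol; the two lie 1.3 kcal/mol apart, outside the margin; the barrier in the gas phase, left as it is, lies 1.1 kcal/mol from the value computed in the conductor-like model of toluene: nearer than the rule's estimate.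

How often such an estimate holds was counted on some computed cases of the class; for further cases it may hold less often.

This step's gas-phase barrier is better taken from ωB97M-V/def2-TZVP, which on the same geometries gives 12.8 kcal/mol.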